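`C[N:4]=[N+:3]=[N-:8].COB(OC)[C:2]#[CH:7]`

The bonds change within a ring of five atoms: N4, N3 and N8 of the azide, C2 and C7 of the alkyne. The azide `C[N:4]=[N+:3]=[N-:8]` carries its methyl group on N4, has the formally positive N3 in the middle and ends in the formally negative N8. The alkyne `COB(OC)[C:2]#[CH:7]` carries the dimethoxyboryl group on C2, while C7 holds only a hydrogen atom. In the product `COB(OC)[c:2]1[n:8][n:3][n:4](C)[cH:7]1` the five atoms make up a triazole ring in which the methyl-bearing N4 is bonded to C7 and the terminal N8 is bonded to the boron-bearing C2. Two bonds form: N4-C7 is a new bond, and N8-C2 is a new bond as well. The carbon-carbon triple bond of the alkyne ends as a ring bond of the triazole, and the two nitrogen-nitrogen bonds of the azide become ring bonds too.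

Several things are open. How high is the barrier? Where on the path does the transition state lie? How far have N4-C7 and N8-C2 come at each point, and does the ring close in a single passage?

Two conventions are needed for following the path. For the energies, the level is B3LYP-D3(BJ)/def2-SVP in the gas phase and the energies are given in electronic energy, unless something else is named; a barrier is counted from the complex of the two partners. For the bonds, by bond order is meant the Wiberg bond order in the IAO basis.

At the reactant end, the things to look at are the two gaps between the ends of the azide and the two alkyne carbons. There, 1% into the stretch of the path in which the bonds change, the electronic energy at B3LYP-D3(BJ)/def2-SVP in the gas phase stands at 11.3 kcal/mol above the complex of the two partners; N4-C7 is 2.41 Å long (bond order 0.09), N8-C2 is 2.66 Å long (0.05).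

The next thing to look for is the top of the energy profile and the two contacts at that place. In the calculation, 31% into that stretch the energy stands at 18.2 kcal/mol; N4-C7 is 2.05 Å long (bond order 0.34), N8-C2 is 2.33 Å long (0.26). As to its position, judged by how far the bond changes have come, the transition state is early. The climb itself comes out as a barrier of 18.2 kcal/mol in electronic energy above the complex of the two partners at B3LYP-D3(BJ)/def2-SVP in the gas phase. A single-point energy on the same geometries yields a barrier of 22.1 kcal/mol in electronic energy above the complex of the two partners at ωB97M-V/def2-TZVP//B3LYP-D3(BJ)/def2-SVP in the gas phase.

Beyond the top the question turns to the progress of each new bond taken by itself. For the bond at the hydrogen-bearing carbon, N4-C7 reaches half of its change at 50% of the stretch of the path in which the bonds change. For the bond at the boron-bearing carbon, N8-C2 reaches half of its change at 60% of that stretch. On the question of a single passage, the path runs in one stage.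

What remains is the product end, where the two contacts are to be read as ring bonds of the triazole and the energy is to be set against the starting complex. Computed at that end, 97% into the stretch of the path in which the bonds change, the electronic energy at B3LYP-D3(BJ)/def2-SVP in the gas phase stands at 48.3 kcal/mol below the complex of the two partners; N4-C7 is 1.40 Å long (bond order 1.20), N8-C2 is 1.47 Å long (1.21).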